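Start with the drawing and nothing else: `[CH:1]#[N+:6][CH2-:7].C[C:3](C)=[N:2]C1CC1>>C[C:3]1(C)[CH:1]=[N:6][CH2:7][N:2]1C1CC1`. C1 carries one hydrogen and is bonded to N6, which bears the formal positive charge. C7, also bonded to N6, is a methylene end with the formal negative charge. On the imine, C3 carries two methyl groups and N2 carries a cyclopropyl ring. C1-C3 forms and C7-N2 forms. C3-N2 drops to a single bond, and C1-N6 drops from a triple to a double bond. The product holds a five-membered ring. As drawn, from left to right, this step is a 1,3-dipolar cycloaddition of a nitrile ylide to an imine.

What has to be known before anyone quotes a barrier for this step? Which kind of energy is meant, and counted from what? Which of those choices move the number, and by how much? A barrier needs a convention before it means anything. What follows is electronic energy at ωB97M-V/def2-TZVP on geometries from B3LYP-D3(BJ)/def2-SVP in the gas phase, with each barrier counted from the separated molecules, wherever nothing else is named. For this saddle point the calculation gives a barrier that comes to 9.1 kcal/mol in electronic energy above the separated molecules at ωB97M-V/def2-TZVP//B3LYP-D3(BJ)/def2-SVP in the gas phase.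

A sceptic asks next what the vibrations contribute. Zero-point energy enters in a barrier that comes to 10.9 kcal/mol in electronic energy with zero-point energy above the separated molecules at ωB97M-V/def2-TZVP//B3LYP-D3(BJ)/def2-SVP in the gas phase. Enthalpy brings a barrier that comes to 10.0 kcal/mol in enthalpy above the separated molecules at ωB97M-V/def2-TZVP//B3LYP-D3(BJ)/def2-SVP in the gas phase. What happens in the step to free energy? The harmonic treatment brings a barrier that comes to 23.5 kcal/mol in free energy (harmonic, 1 atm) above the separated molecules at ωB97M-V/def2-TZVP//B3LYP-D3(BJ)/def2-SVP in the gas phase. Do the low modes change that figure? Their treatment after Grimme brings a barrier that comes to 23.5 kcal/mol in free energy (low modes after Grimme, 1 atm) above the separated molecules at ωB97M-V/def2-TZVP//B3LYP-D3(BJ)/def2-SVP in the gas phase.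

One choice in the free energy is still open. For a dissolved species, the standard state is the fixed concentration at which its free energy is counted, and it takes the place of the fixed pressure of a gas. With that convention the harmonic treatment now stands at a barrier that comes to 21.6 kcal/mol in free energy (harmonic, 1 M) above the separated molecules at ωB97M-V/def2-TZVP//B3LYP-D3(BJ)/def2-SVP in the gas phase. The treatment after Grimme stands at a barrier that comes to 21.6 kcal/mol in free energy (low modes after Grimme, 1 M) above the separated molecules at ωB97M-V/def2-TZVP//B3LYP-D3(BJ)/def2-SVP in the gas phase.

From where is all this counted? The separated molecules are one zero, and the complex that the two partners form is another. From that complex the calculation finds a barrier that comes to 14.7 kcal/mol in electronic energy above the complex of the two partners at ωB97M-V/def2-TZVP//B3LYP-D3(BJ)/def2-SVP in the gas phase. The free-energy count from the complex brings a barrier that comes to 17.1 kcal/mol in free energy (low modes after Grimme, 1 M) above the complex of the two partners at ωB97M-V/def2-TZVP//B3LYP-D3(BJ)/def2-SVP in the gas phase. How far apart do the two zeros lie? Counted from the complex of the two partners the barrier in electronic energy at B3LYP-D3(BJ)/def2-SVP in the gas phase is 7.1 kcal/mol higher than counted from the separated molecules. The depth of the complex is no sharp number here: in a double-zeta basis close partners borrow each other's basis functions, and that lowers both the complex and the transition state by a few kcal/mol against the separated molecules.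

Where does the step lead? The step has a reaction energy that comes to -58.9 kcal/mol in electronic energy between the minima at the two ends of the path at ωB97M-V/def2-TZVP//B3LYP-D3(BJ)/def2-SVP in the gas phase. The path has a reaction energy that comes to -51.5 kcal/mol in electronic energy between the minima at the two ends of the path at B3LYP-D3(BJ)/def2-SVP in the gas phase.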